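`O=C[C:6](/[CH:2]=[CH:1]/CCCC[CH:4]=[CH2:5])=[CH2:8]`

Let us start with what hangs on the reacting atoms as drawn: C6 carries the aldehyde group, C8 and C5 are methylene ends, and C1 and C4 are the two ends of a chain of four methylene groups, as this step shows: `O=C[C:6](/[CH:2]=[CH:1]/CCCC[CH:4]=[CH2:5])=[CH2:8]>>O=C[C:6]1=[CH:2][C@@H:1]2CCCC[C@@H:4]2[CH2:5][CH2:8]1`. C2 sits between C1 and C6 and bears only a hydrogen. Two bonds form, C1-C4 and C8-C5. C2-C6 rises to a double bond. C1-C2, C6-C8 and C4-C5 each drops to a single bond. The product as drawn holds two fused six-membered rings. As drawn, from left to right, this step is an intramolecular Diels-Alder reaction.

Before we write any number on the board, let us retell what the forecaster made of these structures. The forecaster expected both new bonds to appear through a single transition state, with no intermediate on the path. The forecaster reasoned that the aldehyde group on C6 would favour progress at C8-C5. It argued that the tether would pull C1 and C4 together, and it expected this geometric pull to win, so C1-C4 would change before C8-C5. The forecaster judged that neither reacting unit would be strongly polarised, and it expected the aldehyde group to lower the barrier somewhat. The forecaster also expected the transition state about midway between reactant and product, with bond making and the loss of pi character going in step.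

Now we walk the path, and we fix our terms on the board. Unless something else is named, barriers are counted from the minimum at the reactant end of the path and given in electronic energy, in the gas phase, at B3LYP-D3(BJ)/def2-SVP. For the bonds we agree on one more thing: by bond order is meant the Wiberg bond order in the IAO basis, by charge the IAO charge.

Where does the transition state lie? 45% of the stretch of the path in which the bonds change lies before the transition state. We keep our eyes on C1-C4 and C8-C5 at the top of the climb: at 45% of the stretch of the path in which the bonds change, the electronic energy at B3LYP-D3(BJ)/def2-SVP in the gas phase is 12.4 kcal/mol above the minimum at the reactant end of the path, with C1-C4 at 2.40 Å (bond order 0.26), C8-C5 at 2.20 Å (0.38). The climb comes out as an 18.0 kcal/mol barrier at ωB97M-V/def2-TZVP//B3LYP-D3(BJ)/def2-SVP in the gas phase, in electronic energy, above the minimum at the reactant end of the path. The path itself shows a 12.4 kcal/mol barrier at B3LYP-D3(BJ)/def2-SVP in the gas phase, in electronic energy, above the minimum at the reactant end of the path. The blind forecast of 23.0 kcal/mol for the barrier in electronic energy above the minimum at the reactant end of the path at B3LYP-D3(BJ)/def2-SVP in the gas phase was 10.6 kcal/mol too high. The blind forecast that the transition state would be central does not hold: the two forming bonds have made 32% of their change in bond order at the transition state, on average: by that measure (under 40% early, over 60% late) it is early; where it lies on the way, in per cent of the stretch, is another measure.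

Do C1-C4 and C8-C5 change one after the other? The blind forecast that C1-C4 would change before C8-C5 along the path has the numbers leaning against it: they put C8-C5 ahead, though not by enough on every measure for a firm call. Now the shape of the whole path: the forecast that the path would run in one stage holds: the path runs in one stage.

We go on down the path and read C1-C4 and C8-C5 once more: at 98% of the stretch of the path in which the bonds change, the electronic energy at B3LYP-D3(BJ)/def2-SVP in the gas phase is 29.7 kcal/mol below the minimum at the reactant end of the path, with C1-C4 at 1.79 Å (bond order 0.88), C8-C5 at 1.59 Å (0.97). From the point at 98% of that stretch the energy has 12.0 kcal/mol yet to fall to the minimum at the product end of the path. Across the whole step, the calculation finds a -41.7 kcal/mol reaction energy at B3LYP-D3(BJ)/def2-SVP in the gas phase, in electronic energy, between the minima at the two ends of the path.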